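`COC[CH:7]=[CH2:4].Fc1c(F)c(F)c([C:8](=[O:1])[O:3][OH:2])c(F)c1F`

Bonds to sort out from the drawing: C4-O2, C7-O2 and H2-O1 form, O2-H2 and O2-O3 break, in `COC[CH:7]=[CH2:4].Fc1c(F)c(F)c([C:8](=[O:1])[O:3][OH:2])c(F)c1F>>COC[C@H:7]1[CH2:4][O:2]1.Fc1c(F)c(F)c([C:8]([OH:1])=[O:3])c(F)c1F`. As drawn, from left to right, this step is an epoxidation of an alkene by a peracid (the Prilezhaev reaction).

The alkene is `[CH2:4]=[CH:7]COC`, allyl methyl ether. C4 is its methylene end and carries two hydrogens; C7 carries one hydrogen and a methoxymethyl group. The peracid is `[O:1]=[C:8]([O:3][OH:2])c1c(F)c(F)c(F)c(F)c1F`, pentafluoroperbenzoic acid: a benzene ring with five fluorine atoms, and C8 on the remaining ring carbon. C8 is double-bonded to O1 and single-bonded to O3, O3 is joined to O2, and O2 carries H2. That makes O2 the outer oxygen of the peroxy chain.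

Now the changes, one side at a time. On the alkene side, O2 bonds to both C4 and C7, and C4-C7 drops to a single bond. On the peracid side, O2 parts from O3 and gives up H2, which ends up on O1. O3-C8 rises to a double bond and C8-O1 drops to a single bond. The hydrogen therefore stays within the acid fragment, moving between two oxygens on the same carbon's substituents. The ether oxygen, its methyl group, the aromatic ring and the fluorine atoms take no part in any bond change.

What is new in `COC[C@H:7]1[CH2:4][O:2]1` is a three-membered ring of C4, C7 and O2, with C7 drawn as a stereocentre of one configuration. The other product is `[O:3]=[C:8]([OH:1])c1c(F)c(F)c(F)c(F)c1F`, pentafluorobenzoic acid, where O3 is the carbonyl oxygen and O1 bears the former H2.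

Counted from the separated molecules: electronic energies, gas phase, geometries from B3LYP-D3(BJ)/def2-SVP throughout. Between M06-2X/def2-TZVP and ωB97M-V/def2-TZVP this step's barrier moves by -4.0 kcal/mol: from 24.3 kcal/mol to 20.3 kcal/mol. In its class, 176 steps computed alike, the same change comes to -3.9 kcal/mol in the median and to between -4.4 kcal/mol and -3.1 kcal/mol in eight of ten: this step lies inside that span. Add the class's median to a barrier at M06-2X/def2-TZVP: in eight of ten or more of these steps the sum lay within 0.8 kcal/mol of the barrier at ωB97M-V/def2-TZVP; on a next step of the class allow for as much. For this step the sum is 20.4 kcal/mol and the barrier at ωB97M-V/def2-TZVP 20.3 kcal/mol: 0.1 kcal/mol apart, within the allowance; with nothing added the two barriers lie 4.0 kcal/mol apart; this step is itself among the 176 steps counted.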